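The question: how do the eight cycloaddition paths open to the bromofuran `Brc1ccoc1` and the chloroquinone `O=C1C=CC(=O)C(Cl)=C1` compare at their transition states?

In the labelled furan `Br[c:1]1[cH:4][cH:3]o[cH:9]1`, bromine sits on C1. C9 is bonded to C1 and to the ring oxygen, and C3, the other carbon on that oxygen, is bonded to C4. The furan reacts through C3 and C9. The quinone offers two double bonds. In `O=C1C=C(Cl)C(=O)[CH:7]=[CH:5]1` the bond C5-C7 carries a hydrogen on each carbon. In `O=C1C=CC(=O)[CH:10]=[C:8]1Cl` the bond C8-C10 has the chlorine on C8 and a hydrogen on C10. Each of these four carbons stands next to a carbonyl group.

For path 1 the reaction as drawn is `Br[c:1]1[cH:4][cH:3]o[cH:9]1.O=C1C=C(Cl)C(=O)[CH:7]=[CH:5]1>>O=C1C=C(Cl)C(=O)[C@H:7]2[C@@H:9]3O[C@@H:3]([CH:4]=[C:1]3Br)[C@@H:5]12`. Each path makes two new bonds and closes a ring of six atoms at the transition state. Paths 1 and 2 form C3-C5 and C9-C7, paths 3 and 4 form C3-C7 and C9-C5, paths 5 and 6 form C3-C8 and C9-C10, and paths 7 and 8 form C3-C10 and C9-C8. Paths 1, 3, 5 and 7 are endo, and paths 2, 4, 6 and 8 are exo. On every path C4-C1 rises to a double bond, and the attacked quinone bond drops to a single bond.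

The forecaster reasoned that the chlorine on C8 would make that bond more electron poor but would also stand in the way of the furan. The forecaster argued that this cost would outweigh the gain, so all four paths on C5-C7 should lie below all four on C8-C10. The forecaster expected that the endo transition state would lie lower within each orientation, with stabilizing overlap from the quinone carbonyl groups. The forecaster assumed that bromine on C1 would give C9 the larger frontier coefficient. The forecaster reasoned that C5 would be the more electrophilic end of C5-C7, so pairing C9 with C5 on paths 3 and 4 should be slightly favoured over pairing C9 with C7 on paths 1 and 2. C10 was thought to be the more electrophilic end of the chlorinated bond, so pairing C9 with C10 on paths 5 and 6 should beat pairing C9 with C8 on paths 7 and 8. The forecaster judged that this split would outrank endo against exo on that bond.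

The setting, unless another is named: electronic energy, ωB97M-V/def2-TZVP//B3LYP-D3(BJ)/def2-SVP, the gas phase, with a barrier measured from the separated molecules. The blind forecast that the barriers would rise in the order path 3, path 1, path 4, path 2, path 5, path 6, path 7 and path 8 holds as far as the calculation tells them apart: in rising order of the barrier in electronic energy above the separated molecules at ωB97M-V/def2-TZVP//B3LYP-D3(BJ)/def2-SVP in the gas phase: path 3, 12.8 kcal/mol, and path 1, 12.9 kcal/mol, about the same; path 2, 14.1 kcal/mol, and path 4, 14.2 kcal/mol, about the same; path 7, 15.9 kcal/mol, and path 5, 16.1 kcal/mol, and path 6, 16.8 kcal/mol, about the same; path 8, 17.9 kcal/mol.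

The calculation gives a range of 5.1 kcal/mol between the lowest and the highest value of the barrier in electronic energy above the separated molecules at ωB97M-V/def2-TZVP//B3LYP-D3(BJ)/def2-SVP in the gas phase in the series. Set side by side, the barrier in electronic energy above the separated molecules at ωB97M-V/def2-TZVP//B3LYP-D3(BJ)/def2-SVP in the gas phase of path 3 and that of path 1 lie 0.1 kcal/mol apart, which counts as about the same. Path 3 and path 1 lie too close to name a winner.

Now the saddle points themselves. By bond order is meant the Wiberg bond order in the IAO basis, at B3LYP-D3(BJ)/def2-SVP. On that measure, the transition state is central in all eight paths.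

On C5-C7, C3-C5 stands at 50% of its change in bond order at the transition state of path 1, and C9-C7 stands at 48% of its change in bond order. At the transition state of path 1, C3-C5 and C9-C7 are about equally far along. With the furan reversed on that bond, C3-C7 stands at 47% of its change in bond order at the transition state of path 3, and C9-C5 stands at 51% of its change in bond order. At the transition state of path 3, C9-C5 and C3-C7 are about equally far along.

On C8-C10, C3-C8 stands at 30% of its change in bond order at the transition state of path 6, and C9-C10 stands at 63% of its change in bond order. At the transition state of path 6, C3-C8 is less advanced than C9-C10. With the furan reversed there, C3-C10 stands at 60% of its change in bond order at the transition state of path 8, and C9-C8 stands at 33% of its change in bond order. At the transition state of path 8, C3-C10 is further along than C9-C8.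

For all eight paths side by side, in rising order of the synchronicity at the transition state: path 6, 0.64; path 8, 0.71; path 5, 0.85, and path 7, 0.86, and path 4, 0.87, about the same; path 3, 0.96, and path 2, 0.97, and path 1, 0.98, about the same.

Now the product side. Path 1 comes to a reaction energy on path 1 of -14.6 kcal/mol in electronic energy between the separate, relaxed molecules of the two sides at ωB97M-V/def2-TZVP//B3LYP-D3(BJ)/def2-SVP in the gas phase. Path 8 comes to a reaction energy on path 8 of -12.4 kcal/mol in electronic energy between the separate, relaxed molecules of the two sides at ωB97M-V/def2-TZVP//B3LYP-D3(BJ)/def2-SVP in the gas phase.

Does the reaction energy go along with the barrier here?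

Among the eight paths, in every pair that differs in both, the lower barrier in electronic energy above the separated molecules at ωB97M-V/def2-TZVP//B3LYP-D3(BJ)/def2-SVP in the gas phase goes with the lower reaction energy between the separate, relaxed molecules of the two sides; in seven further pairs the barrier differs though the reaction energy does not.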